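Notes on this step, structures first. In `OC/[C:7](=[CH:8]\CCCC[CH:6]=[CH2:4])[CH:3]=[CH2:9]`, C7 carries the hydroxymethyl group and has C8 on one side and C3 on the other. C8-C7 is a double bond, and so is C3-C9, with a methylene end at C9. C8 also carries a chain of four methylene groups that ends at C6, and C6-C4 is a double bond with a methylene end at C4.

The whole step as drawn: `OC/[C:7](=[CH:8]\CCCC[CH:6]=[CH2:4])[CH:3]=[CH2:9]>>OC[C:7]1=[CH:3][CH2:9][CH2:4][C@@H:6]2CCCC[C@@H:8]21`.

The step drawn here, read from left to right, is an intramolecular Diels-Alder reaction.

Two bonds form, C8-C6 and C9-C4. C8-C7 drops to a single bond, C3-C9 drops to a single bond, C6-C4 drops to a single bond, and C7-C3 rises to a double bond. The product `OCC1=CCC[C@@H]2CCCC[C@H]12` has two six-membered rings sharing one bond. The transition state here is the cis one.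

From the structures one would expect no help from the alkene, which carries no activating group, and only a weak effect from the hydroxymethyl group. The forecaster reasoned that the barrier should be that of an essentially unpolarized reaction. It expected the four-carbon chain to add some cost at the saddle point, enough to put the barrier a little above a free two-molecule case. For the energy of the whole step, the forecaster reasoned that two sigma bonds would replace two pi bonds. It expected the cis-fused product to give back slightly less than a simple open-chain adduct would.

Now the energies. For everything below, the level is ωB97M-V/def2-TZVP//B3LYP-D3(BJ)/def2-SVP in the gas phase, the energies are given in electronic energy and a barrier is counted from the reactant at its lowest located minimum, unless something else is named.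

The calculation gives a barrier of 29.7 kcal/mol in electronic energy above the reactant at its lowest located minimum at ωB97M-V/def2-TZVP//B3LYP-D3(BJ)/def2-SVP in the gas phase. The blind forecast of 26.5 kcal/mol for the barrier in electronic energy above the reactant at its lowest located minimum at ωB97M-V/def2-TZVP//B3LYP-D3(BJ)/def2-SVP in the gas phase was 3.2 kcal/mol too low.

That is one barrier, and the saddle point has several correct ones, so I go through the kinds of energy in turn. With zero-point energy included, the climb comes to a barrier of 30.4 kcal/mol in electronic energy with zero-point energy above the reactant at its lowest located minimum at ωB97M-V/def2-TZVP//B3LYP-D3(BJ)/def2-SVP in the gas phase. Going from electronic energy to electronic energy with zero-point energy at B3LYP-D3(BJ)/def2-SVP in the gas phase moves the barrier, counted from the reactant at its lowest located minimum, by 0.7 kcal/mol: the two values count as about the same.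

The enthalpy of activation is the heat content of the saddle point minus that of the reactant, with zero-point and thermal energy counted in both. Here that means a barrier of 29.2 kcal/mol in enthalpy above the reactant at its lowest located minimum at ωB97M-V/def2-TZVP//B3LYP-D3(BJ)/def2-SVP in the gas phase. Going from electronic energy to enthalpy at B3LYP-D3(BJ)/def2-SVP in the gas phase moves the barrier, counted from the reactant at its lowest located minimum, by 0.5 kcal/mol: the two values count as about the same.

Next is free energy, where the calculation has a barrier of 32.8 kcal/mol in free energy (harmonic, 1 atm) above the reactant at its lowest located minimum at ωB97M-V/def2-TZVP//B3LYP-D3(BJ)/def2-SVP in the gas phase. Going from electronic energy to free energy (harmonic, 1 atm) at B3LYP-D3(BJ)/def2-SVP in the gas phase raises the barrier, counted from the reactant at its lowest located minimum, by 3.1 kcal/mol.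

Treating the low modes after Grimme gives a barrier of 32.1 kcal/mol in free energy (low modes after Grimme, 1 atm) above the reactant at its lowest located minimum at ωB97M-V/def2-TZVP//B3LYP-D3(BJ)/def2-SVP in the gas phase. Going from electronic energy to free energy (low modes after Grimme, 1 atm) at B3LYP-D3(BJ)/def2-SVP in the gas phase raises the barrier, counted from the reactant at its lowest located minimum, by 2.4 kcal/mol.

Then the standard state. The harmonic treatment comes to a barrier of 32.8 kcal/mol in free energy (harmonic, 1 M) above the reactant at its lowest located minimum at ωB97M-V/def2-TZVP//B3LYP-D3(BJ)/def2-SVP in the gas phase. The Grimme treatment comes to a barrier of 32.1 kcal/mol in free energy (low modes after Grimme, 1 M) above the reactant at its lowest located minimum at ωB97M-V/def2-TZVP//B3LYP-D3(BJ)/def2-SVP in the gas phase.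

Next question: where does the count start? The minimum at the reactant end of the path is a starting point of its own, separate from the lowest minimum of the reactant. Counted from that end of the path, the saddle point stands at a barrier of 25.9 kcal/mol in electronic energy above the minimum at the reactant end of the path at ωB97M-V/def2-TZVP//B3LYP-D3(BJ)/def2-SVP in the gas phase.

Last, where the step leads.

The path shows a -36.1 kcal/mol reaction energy in electronic energy between the minima at the two ends of the path at B3LYP-D3(BJ)/def2-SVP in the gas phase.

The path has a -38.9 kcal/mol reaction energy in electronic energy between the minima at the two ends of the path at ωB97M-V/def2-TZVP//B3LYP-D3(BJ)/def2-SVP in the gas phase.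

The step has a -43.5 kcal/mol reaction energy in electronic energy between the reactant and the product, each at its lowest located minimum at ωB97M-V/def2-TZVP//B3LYP-D3(BJ)/def2-SVP in the gas phase.

The blind forecast of -38.0 kcal/mol for the reaction energy in electronic energy between the reactant and the product, each at its lowest located minimum at ωB97M-V/def2-TZVP//B3LYP-D3(BJ)/def2-SVP in the gas phase was 5.5 kcal/mol too high.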